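Which bonds have to be made and broken, and between which labelled atoms, in `CC(C)(C)[N+:6](=[CH2:7])[O-:2].OC[C:8]#[CH:1]>>CC(C)(C)[N:6]1[CH2:7][C:8](CO)=[CH:1][O:2]1`?

The step drawn here, read from left to right, is a 1,3-dipolar cycloaddition of a nitrone to an alkyne.

Two bonds form, C7-C8 and O2-C1, and no bond breaks outright. C7-N6 drops to a single bond, and C8-C1 drops to a double bond. Now look at each side in turn. On the left stand two molecules. In the nitrone, N6 bears a tert-butyl group and the formal positive charge, O2 bears the formal negative charge, and C7 is a methylene end doubly bonded to N6. The second molecule is an alkyne and also an alcohol, with C1 as its terminal carbon. On the right stands one neutral molecule, with no formal charge on N6 or O2. It contains a five-membered ring that runs N6, C7, C8, C1, O2 and closes through the bond between O2 and N6. The tert-butyl group is still on N6, and C7 is now a ring methylene. The hydroxymethyl group stands on C8, the alkyne carbon that bonds to C7, and a single hydrogen stands on C1, the alkyne carbon that bonds to O2.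

Electronic energies in the gas phase are used throughout; reaction energies are differences between the separate, relaxed molecules of the two sides; one set of geometries, optimised at B3LYP-D3(BJ)/def2-SVP, serves both levels. At B3LYP/def2-SVP this step's reaction energy is -44.6 kcal/mol; at B3LYP-D3(BJ)/def2-SVP it is -51.3 kcal/mol: the reaction energy shifts by -6.7 kcal/mol. For this class (416 counted steps), the median shift is -6.9 kcal/mol and eight of ten fall between -8.7 kcal/mol and -5.4 kcal/mol; among those counted, this step lies inside that span. As to a further step of the class, take 6.9 kcal/mol off its reaction energy at B3LYP/def2-SVP to estimate the one at B3LYP-D3(BJ)/def2-SVP; the margin is 1.8 kcal/mol, as far as that span reaches from the median; the margin tells how well the one level can stand in for the other in this class, not how accurate either is. On this step: -44.6 kcal/mol less 6.9 kcal/mol gives -51.5 kcal/mol; the value computed at B3LYP-D3(BJ)/def2-SVP is -51.3 kcal/mol, a gap of 0.2 kcal/mol, inside the margin.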